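How high is the barrier of this step, and how close does a forecast made from the structures alone come to the calculation?

The forecaster could see the structures, the bonds that change, the level, the medium and what was asked, and it could see no number of the calculation. So let us look at what lay in front of it. The step is this: `CC/[N+:5]([O-:1])=[CH:2]/c1ccccc1.C[C:9]#[CH:7]>>CC[N:5]1[O:1][CH:7]=[C:9](C)[C@@H:2]1c1ccccc1`. The step drawn here, read from left to right, is a 1,3-dipolar cycloaddition of a nitrone to an alkyne. Partner A is `CC/[N+:5]([O-:1])=[CH:2]/c1ccccc1`, which bears O1, C2 and N5, and partner B is `[CH:7]#[C:9]C`, which bears C7 and C9.

Read the drawing slowly. In partner A, N5 carries a formal positive charge, the ethyl group and O1, which carries a formal negative charge. N5 is also double-bonded to C2, and C2 bears the phenyl ring. In partner B, C7 and C9 are joined by a triple bond, and C9 bears the methyl group. Two bonds form, C2-C9 and O1-C7, so a ring of five atoms closes. C2-N5 drops to a single bond, and C9-C7 is drawn triple on the left and double on the right.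

Now follow the forecaster's thinking. The forecaster reasoned that the phenyl group on C2 would lose its conjugation with the nitrone at the transition state, and that this would raise the barrier somewhat. It reasoned that partner B would bring no strong orbital matching to help. It judged that an alkyne would be a somewhat poorer partner than an alkene, since bending a linear alkyne toward its product shape should cost a lot. The forecaster reasoned that bringing two molecules together would add a penalty in free energy. The forecaster inferred its figure for the barrier from these items.

For the geometry, the forecaster pictured a central transition state, roughly midway along the path. It expected C2-C9 to be slightly longer than O1-C7. It thought that the electronegative oxygen and the strength of the new carbon-carbon bond would keep the two lengths fairly close.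

Let us take the calculation one item at a time, starting with the geometry. The optimised saddle point has a C2-C9 distance of 2.23 Å at the transition state. The forecast of 2.25 Å for C2-C9 turned out 0.02 Å too long, which counts as a hit. The second new bond in that structure shows an O1-C7 distance of 2.03 Å. The forecast of 2.15 Å for O1-C7 turned out 0.12 Å too long, which counts as a hit. Beside these stand a C2-C9 distance of 1.52 Å at the product end of the path and an O1-C7 distance of 1.36 Å.

How far have the bonds come at the saddle point? Charges are IAO charges and bond orders are Wiberg bond orders in the IAO basis, at B3LYP-D3(BJ)/def2-SVP. The two new bonds show a C2-C9 bond order of 0.32 at the transition state and an O1-C7 bond order of 0.37. The other bonds of the ring show a C2-N5 bond order of 1.33, a C9-C7 bond order of 2.45 and an N5-O1 bond order of 1.20. The two forming bonds have made 33% of their change in bond order on average. The blind forecast that the transition state would be central does not hold: the transition state is early. The path runs in one stage.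

Now we can turn to the energies. Here the level is ωB97M-V/def2-TZVP//B3LYP-D3(BJ)/def2-SVP in the gas phase, energies are told in free energy (harmonic, 1 M) and a barrier is measured from the separated molecules, save where something else is named. Start with the orbitals of the separate partners. Partner A has the HOMO of partner A at -5.6 eV at B3LYP-D3(BJ)/def2-SVP and the LUMO of partner A at -1.4 eV at B3LYP-D3(BJ)/def2-SVP. Partner B has the HOMO of partner B at -7.3 eV at B3LYP-D3(BJ)/def2-SVP and the LUMO of partner B at 1.3 eV at B3LYP-D3(BJ)/def2-SVP. The gap from the HOMO of partner B to the LUMO of partner A at B3LYP-D3(BJ)/def2-SVP, 5.9 eV, is smaller than the gap from the HOMO of partner A to the LUMO of partner B at B3LYP-D3(BJ)/def2-SVP, 6.9 eV.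

Next, ask what it costs to reach the saddle-point shape. Partner A needs 18.5 kcal/mol of electronic energy to distort partner A into its transition-state shape at B3LYP-D3(BJ)/def2-SVP in the gas phase. Partner B needs 11.8 kcal/mol of electronic energy to distort partner B into its transition-state shape at B3LYP-D3(BJ)/def2-SVP in the gas phase. Against these costs stands an electronic interaction energy of -15.1 kcal/mol between the two distorted partners at the transition state at B3LYP-D3(BJ)/def2-SVP in the gas phase. The 18.5 kcal/mol of electronic energy to distort partner A, the 11.8 kcal/mol of electronic energy to distort partner B and the electronic interaction energy of -15.1 kcal/mol between them add up to the barrier of 15.2 kcal/mol in electronic energy above the separated molecules at B3LYP-D3(BJ)/def2-SVP in the gas phase.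

Two continuum models of a medium belong here as well. The barrier, counted from the separated molecules, rises by 3.4 kcal/mol on the way from the gas phase into the SMD (solvation model based on density) continuum model of acetonitrile, at B3LYP-D3(BJ)/def2-SVP, in electronic energy. The barrier, counted from the separated molecules, rises by 2.4 kcal/mol on the way from the gas phase into the SMD (solvation model based on density) continuum model of toluene, at B3LYP-D3(BJ)/def2-SVP, in electronic energy.

Back in the gas phase, the two ends of the path are separated by a reaction energy of -30.6 kcal/mol at ωB97M-V/def2-TZVP//B3LYP-D3(BJ)/def2-SVP in the gas phase, in free energy (harmonic, 1 M), between the separate, relaxed molecules of the two sides.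

That leaves the height of the climb itself. One set of structures, the saddle point and the minima on both sides as optimised at B3LYP-D3(BJ)/def2-SVP, gives a barrier in free energy (harmonic, 1 M) above the separated molecules in the gas phase of 26.0 kcal/mol at B3LYP-D3(BJ)/def2-SVP, 30.5 kcal/mol at B3LYP-D3(BJ)/def2-TZVP, 24.6 kcal/mol at PBE0-D3(BJ)/def2-SVP, 28.1 kcal/mol at ωB97X-D/def2-SVP and 30.0 kcal/mol at ωB97M-V/def2-TZVP. The blind forecast of 26.0 kcal/mol for the barrier in free energy (harmonic, 1 M) above the separated molecules at ωB97M-V/def2-TZVP//B3LYP-D3(BJ)/def2-SVP in the gas phase turned out 4.0 kcal/mol too low.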